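`COC(=O)[C:1](C)=[N+:2]=[N-:3].[CH2:9]=[CH2:4]`

Look for two new bonds, C1-C9 and N3-C4, in this reaction: `COC(=O)[C:1](C)=[N+:2]=[N-:3].[CH2:9]=[CH2:4]>>COC(=O)[C@:1]1(C)[N:2]=[N:3][CH2:4][CH2:9]1`. The step drawn here, read from left to right, is a 1,3-dipolar cycloaddition of a diazo compound to an alkene. What do you have on the left? One molecule is `COC(=O)[C:1](C)=[N+:2]=[N-:3]`, the diazo compound: C1 carries a methyl group and a methyl ester group, and it is joined by a double bond to N2, which bears a formal positive charge, while the terminal N3 bears a formal negative charge. The other molecule is ethene, `[CH2:9]=[CH2:4]`, where C9 and C4 are two methylene ends joined by a double bond. And on the right? You find one neutral molecule, `COC(=O)[C@@:1]1(C)[CH2:9][CH2:4][N:3]=[N:2]1`, with a ring of five atoms: C1, N2, N3, C4 and C9. What becomes of the old double bonds? C1-N2 drops to a single bond, and C9-C4 drops to a single bond; neither pair of atoms comes apart. The one double bond of the ring stands between N2 and N3. C1 now has four different neighbours, namely the methyl group, the ester group, N2 and C9, and it is drawn as a stereocentre. One set of geometries, optimised at B3LYP-D3(BJ)/def2-SVP, serves both levels; the energies are electronic, in the gas phase; a reaction energy is the difference between the separate, relaxed molecules of the two sides. This step's reaction energy reads -31.3 kcal/mol at M06-2X/def2-TZVP and -35.0 kcal/mol at ωB97M-V/def2-TZVP; that is a shift of -3.7 kcal/mol. Over 719 counted steps of this class, the median shift is -4.3 kcal/mol, with eight of ten between -4.9 kcal/mol and -3.6 kcal/mol; this step is among those counted and lies inside that span. As to a further step of the class, the class's rule gives its reaction energy at ωB97M-V/def2-TZVP as the one at M06-2X/def2-TZVP less 4.3 kcal/mol; the margin is 0.7 kcal/mol (how far the span above reaches from its median); the margin tells how well the one level can stand in for the other in this class, not how accurate either is. Applied to this step, the rule turns -31.3 kcal/mol into -35.6 kcal/mol (less 4.3 kcal/mol); at ωB97M-V/def2-TZVP the calculation gives -35.0 kcal/mol, a gap of 0.6 kcal/mol, inside the margin.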